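In `COc1cccc([C:4](=[O:7])[N:6](C)[SiH3:3])c1>>COc1cccc(/[C:4]([O:7][SiH3:3])=[N:6]\C)c1`, the carbonyl carbon C4 on the left bears a benzene ring with a methoxy group meta to it, a double bond to O7 and a single bond to N6, and N6 carries a methyl group and a silyl group, attached through Si3, which also holds three hydrogens. The step drawn here, read from left to right, is a 1,3-shift of a silyl group from nitrogen to oxygen. The left-hand molecule is an amide whose nitrogen bears silicon. On that side O7 is a terminal atom bonded to C4 alone, and N6 has three partners: C4, Si3 and the methyl carbon. The right-hand molecule is a silyl imidate. There C4 bears the ring, a single bond to O7 and a double bond to N6; O7 has two partners, C4 and Si3; N6 has two, C4 and the methyl carbon. Si3-O7 is the new bond on the product side, and Si3-N6 is gone. In the same step C4-O7 drops to a single bond and N6-C4 rises to a double bond. Across that double bond, the product as drawn has the methyl group on N6 cis to the ring and trans to O7. A reaction energy is the difference between the reactant and the product, each at its lowest located minimum; the two levels differ in how the energy is computed, not in the structures: the geometries are those of B3LYP-D3(BJ)/def2-SVP; the energies are electronic, in the gas phase. This step's reaction energy reads 3.9 kcal/mol at B3LYP/def2-SVP and 4.8 kcal/mol at B3LYP-D3(BJ)/def2-SVP; that is a shift of +0.9 kcal/mol. Within the class, over 198 counted steps, the same change of level shifts the reaction energy by +1.9 kcal/mol in the median, by +1.0 kcal/mol to +3.6 kcal/mol in eight of ten; this step, one of those counted, lies under that span. With a further step of this class in hand, add 1.9 kcal/mol to its reaction energy at B3LYP/def2-SVP to estimate the one at B3LYP-D3(BJ)/def2-SVP, give or take 1.7 kcal/mol, that span's farthest reach from its median; what the margin covers is the shift's spread among the counted steps, not the error of either level. This step by the rule: 3.9 kcal/mol plus 1.9 kcal/mol comes to 5.8 kcal/mol; the value computed at B3LYP-D3(BJ)/def2-SVP is 4.8 kcal/mol, 1.0 kcal/mol away, inside the margin; since the margin is the span's longer side, a step beyond the end nearer the median can still lie inside it.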